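Here on the board we have `c12cccnc1cc(C(Nc1nc(C)c(nc1)Br)=O)c[n:1]2.C[CH2:4][Br:3]>>n1c2c(ccc1)[n+:1](cc(c2)C(=O)Nc1nc(C)c(Br)nc1)[CH2:4]C.[Br-:3]`. We read the reacting atoms and their neighbours. N1 is a ring nitrogen with no substituent. Its two ring neighbours are a ring-fusion carbon and a carbon bearing hydrogen, and the next carbon round the ring holds the amide group. C4 is the methylene carbon of the bromoethane, with a methyl group and Br3 on it. In the product, N1 carries the ethyl group and a formal positive charge, and Br3 is bromide. N1-C4 forms and C4-Br3 breaks. As drawn, the step is a displacement of halide from an alkyl halide by a pyridine-type ring nitrogen.

How high is the barrier of this step? Which kind of energy do we quote, and from where do we count it? What does the number become when we change either choice?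

To fix our convention, the measure is gas-phase electronic energy, from the isolated molecules, except where stated. Energies and coordinates were obtained with OrbMol v2 (a neural network potential). The calculation places the saddle point at a barrier of 32.3 kcal/mol, in electronic energy, above the separated molecules. The path was followed from a single starting conformer.

Now we leave bare electronic energy for free energy, with the low modes treated after Grimme. In that treatment each vibration's entropy lies between that of a harmonic oscillator and that of a free rotor, the softer the vibration the closer to the rotor, while zero-point energy and enthalpy stay harmonic. In free energy the same saddle point stands at a barrier of 45.9 kcal/mol, in free energy (low modes after Grimme, at 298 K and 1 atm), above the separated molecules. Put as a shift, on the scale of free energy, the barrier from the isolated molecules stands 13.6 kcal/mol above its value in electronic energy.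

Two zeros are on the board: the isolated molecules, and the two partners held together as one minimum. What do we read when we move to the second zero? The saddle point then stands at a barrier of 34.9 kcal/mol, in electronic energy, above the two partners' complex. Set beside our first figure, the electronic barrier is 2.6 kcal/mol higher from the two partners' complex than from the separated molecules. The free-energy counterpart is a barrier of 37.7 kcal/mol, in free energy, above the two partners' complex. The potential approximates ωB97M-V with def2-TZVPD.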